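We begin with what the forecaster has in front of it: the structures, the list of bonds that change, the level, the medium and the question. What it lacks is every number from the calculation. So let us put the same drawing on the board: `[H]/N=[C:4](/[N:6]=[N:9]\C)[C:2](C)(C)[CH3:3]>>C[C:2](C)=[CH2:3].C[NH:9][N:6]=[C:4]=N`.

Let us read it slowly. C4 carries the imine nitrogen and is bonded to N6, and N6 is joined to N9 by the azo double bond. N9 carries a methyl group. C2 is a quaternary carbon that holds C4 and three methyl carbons, and one of those carbons is C3, which carries H3. Going across the arrow, C3-H3 breaks, the N9-H3 bond forms and C2-C4 breaks. C2-C3 rises to a double bond, C4-N6 rises to a double bond, and N6-N9 drops to a single bond. The reacting atoms H3, C3, C2, C4, N6 and N9 form a ring of six atoms at the transition state.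

Now we follow the forecaster's thinking. The forecaster reasoned that the step would be a retro-ene fragmentation. The forecaster reasoned that the two extra methyl groups on C2 would stabilise the departing carbon fragment. The forecaster thought that N9 would take the hydrogen through its lone pair, and that the electrons released from C2-C4 would flow into a stable cumulated unit at C4. The forecaster argued that azo linkages should be better ene partners than all-carbon chains, and that the barrier should therefore sit under those of hydrocarbon retro-ene steps. It reasoned that three bonds changing in one go and a stretched methyl carbon-hydrogen bond would still cost energy. From all this the forecaster guessed a single figure for the barrier. The forecaster expected the hydrogen to stand roughly midway between C3 and N9, and it guessed a length for each of the two bonds to that hydrogen. The forecaster judged that a hydrogen transfer of this kind should stay fairly synchronous, and that the transition state should take a central position on the path.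

Now we leave the forecast and open the calculation. It locates the saddle point we are after, with a single imaginary frequency of 1135i cm-1. The path runs in one stage. Inside that mode, N9-H3 makes up 53% of the stretching of the three forming and breaking bonds in the imaginary mode, C3-H3 makes up 46% of the stretching of the three forming and breaking bonds in the imaginary mode and C2-C4 makes up 2% of the stretching of the three forming and breaking bonds in the imaginary mode.

Next we put the geometry on the board, bond by bond. We begin on the carbon side of the moving hydrogen, where the optimised structures have a C3-H3 distance of 1.10 Å at the reactant end of the path and then a C3-H3 distance of 1.29 Å at the transition state. The forecast of 1.32 Å for C3-H3 was 0.03 Å too long, which counts as a hit. The nitrogen side pairs an N9-H3 distance of 1.02 Å at the product end of the path with an N9-H3 distance of 1.35 Å at the transition state. The forecast of 1.40 Å for N9-H3 was 0.05 Å too long, which counts as a hit. For the carbon-carbon bond in the ring we read a C2-C4 distance of 1.53 Å at the reactant end of the path and then a C2-C4 distance of 2.27 Å at the transition state.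

Lengths are one ruler, and we want a second one. Bond orders are Wiberg bond orders in the IAO basis and charges are IAO charges, at B3LYP-D3(BJ)/def2-SVP. The three bonds that form or break carry an N9-H3 bond order of 0.39 at the transition state, a C3-H3 bond order of 0.52 and a C2-C4 bond order of 0.31. The three remaining bonds of the ring stand at a C2-C3 bond order of 1.34, a C4-N6 bond order of 1.58 and an N6-N9 bond order of 1.35. Counted as a share of the whole change, N9-H3 has covered 44% of the way to its product bond order, and C3-H3 has covered 46% of the way to its product bond order. C3-H3 and N9-H3 are about equally far along at the transition state. For the carbon-carbon bond, C2-C4 has covered 68% of the way to its product bond order at the transition state. On average the three forming and breaking bonds stand at 53% of their change in bond order. Turning to the place of the saddle point on the path, the blind forecast that the transition state would be central holds: the saddle point is central.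

Let us also look at the charges on the hydrogen and the atom that receives it. The moving atom has a charge of 0.14 e on H3 at the reactant end of the path and then a charge of 0.19 e on H3 at the transition state. The nitrogen that receives it has a charge of -0.08 e on N9 at the reactant end of the path and then a charge of -0.18 e on N9 at the transition state.

Energies come at the end of our board. What follows is electronic energy at ωB97M-V/def2-TZVP on geometries from B3LYP-D3(BJ)/def2-SVP in the gas phase wherever nothing else is named, with each barrier counted from the minimum at the reactant end of the path. Across the whole step the calculation gives a 16.3 kcal/mol reaction energy in electronic energy between the minima at the two ends of the path at ωB97M-V/def2-TZVP//B3LYP-D3(BJ)/def2-SVP in the gas phase. And how high is the climb to the saddle point? On the geometries optimised at B3LYP-D3(BJ)/def2-SVP, the saddle point's and those of the minima on both sides, the barrier in electronic energy above the minimum at the reactant end of the path in the gas phase comes to 48.2 kcal/mol at B3LYP-D3(BJ)/def2-SVP, 57.0 kcal/mol at M06-2X/def2-TZVP and 59.8 kcal/mol at ωB97M-V/def2-TZVP. The blind forecast of 32.0 kcal/mol for the barrier in electronic energy above the minimum at the reactant end of the path at ωB97M-V/def2-TZVP//B3LYP-D3(BJ)/def2-SVP in the gas phase was 27.8 kcal/mol too low.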